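What barrier and what reaction energy does each level of theory give for the step `CC(C)[C:8]#[N+:3][O-:9].CN(C)C(=O)[C:6]#[N:2]>>CC(C)[c:8]1[n:3][o:9][c:6](C(=O)N(C)C)[n:2]1`?

Two bonds have to form, C8-N2 and O9-C6, and no pair of atoms comes apart. C8-N3 and N2-C6 are triple bonds in the reactants and ring bonds in the product. C8 carries the isopropyl group and C6 carries the dimethylamide group. O9 stays bonded to N3, and in the product C8, N3, O9, C6 and N2 make up a five-membered ring. The step drawn here, read from left to right, is a 1,3-dipolar cycloaddition of a nitrile oxide to a cyano group.

The saddle point and the minima on both sides were optimised at B3LYP-D3(BJ)/def2-SVP, and at that saddle point the reacting atoms form a ring of five atoms. Every other level taken up here is a single point on those structures. Two questions are open. How high is the saddle point at the level of the optimisation? And what does each other level give on those structures?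

Throughout, energies are given in electronic energy at B3LYP-D3(BJ)/def2-SVP in the gas phase and a barrier is counted from the separated molecules, unless something else is named. For the level of the optimisation, the calculation finds a 6.4 kcal/mol barrier in electronic energy above the separated molecules at B3LYP-D3(BJ)/def2-SVP in the gas phase. The step as a whole carries a reaction energy that comes to -55.1 kcal/mol in electronic energy between the separate, relaxed molecules of the two sides at B3LYP-D3(BJ)/def2-SVP in the gas phase.

What stands at B3LYP-D3(BJ)/def2-TZVP, where the basis set changes and the functional stays? On those geometries the result is a 9.4 kcal/mol barrier in electronic energy above the separated molecules at B3LYP-D3(BJ)/def2-TZVP//B3LYP-D3(BJ)/def2-SVP in the gas phase. For the whole step, the same geometries yield a reaction energy that comes to -48.8 kcal/mol in electronic energy between the separate, relaxed molecules of the two sides at B3LYP-D3(BJ)/def2-TZVP//B3LYP-D3(BJ)/def2-SVP in the gas phase. Set against the starting level, from B3LYP-D3(BJ)/def2-SVP to B3LYP-D3(BJ)/def2-TZVP//B3LYP-D3(BJ)/def2-SVP the barrier, counted from the separated molecules, rises by 3.0 kcal/mol; both barriers are in electronic energy in the gas phase.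

Now the functional changes and the basis set returns to the one used for the optimisation. What does PBE0-D3(BJ)/def2-SVP give? On the same geometries the answer is a 6.4 kcal/mol barrier in electronic energy above the separated molecules at PBE0-D3(BJ)/def2-SVP//B3LYP-D3(BJ)/def2-SVP in the gas phase, and the whole step comes out at a reaction energy that comes to -63.3 kcal/mol in electronic energy between the separate, relaxed molecules of the two sides at PBE0-D3(BJ)/def2-SVP//B3LYP-D3(BJ)/def2-SVP in the gas phase. From B3LYP-D3(BJ)/def2-SVP to PBE0-D3(BJ)/def2-SVP//B3LYP-D3(BJ)/def2-SVP the barrier, counted from the separated molecules, moves by 0.0 kcal/mol: the two values count as about the same; both barriers are in electronic energy in the gas phase.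

Which values belong to PBE0-D3(BJ)/def2-TZVP, where that functional meets the second basis set? Here the calculation arrives at an 8.7 kcal/mol barrier in electronic energy above the separated molecules at PBE0-D3(BJ)/def2-TZVP//B3LYP-D3(BJ)/def2-SVP in the gas phase. The two ends of the step are separated by a reaction energy that comes to -59.0 kcal/mol in electronic energy between the separate, relaxed molecules of the two sides at PBE0-D3(BJ)/def2-TZVP//B3LYP-D3(BJ)/def2-SVP in the gas phase. From B3LYP-D3(BJ)/def2-SVP to PBE0-D3(BJ)/def2-TZVP//B3LYP-D3(BJ)/def2-SVP the barrier, counted from the separated molecules, rises by 2.3 kcal/mol; both barriers are in electronic energy in the gas phase.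

One level remains, again with the basis set of the optimisation. What does ωB97X-D/def2-SVP give? The answer on those geometries is a 10.0 kcal/mol barrier in electronic energy above the separated molecules at ωB97X-D/def2-SVP//B3LYP-D3(BJ)/def2-SVP in the gas phase. For the step as a whole, the result is a reaction energy that comes to -61.3 kcal/mol in electronic energy between the separate, relaxed molecules of the two sides at ωB97X-D/def2-SVP//B3LYP-D3(BJ)/def2-SVP in the gas phase. From B3LYP-D3(BJ)/def2-SVP to ωB97X-D/def2-SVP//B3LYP-D3(BJ)/def2-SVP the barrier, counted from the separated molecules, rises by 3.6 kcal/mol; both barriers are in electronic energy in the gas phase.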